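`CC(C)/[CH:6]=[S+:5]/[O-:7].C[CH:1]=[CH2:3]`

Both members share the molecule `CC(C)/[CH:6]=[S+:5]/[O-:7]`, whose three-atom unit runs from C6 through S5 to O7, with an isopropyl group on C6. In the alkene, C3 is a methylene end in both members, and C1 carries the group that varies. That group is a methyl group in `[CH2:3]=[CH:1]C` and an oxazol-2-yl group in `[CH2:3]=[CH:1]c1ncco1`, joined through the ring carbon between oxygen and nitrogen. Two bonds form, C6-C1 and O7-C3, and a ring of five atoms closes. The change stands directly on an atom that gains a bond.

What should such a change do to the step? The forecaster reasoned that the two new bonds would be at different stages at the transition state. It reasoned that partial charge or radical character would gather on C1 during that uneven bond formation. The forecaster argued that a methyl group on C1 would offer no delocalization to such a centre. An oxazol-2-yl ring in conjugation with the alkene was expected to spread that character. The forecaster thought the ring would also narrow the gap between the alkene's filled and empty orbitals. The forecaster concluded that the oxazol-2-yl member would have the lower barrier, and it guessed a figure for the gap between the two.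

Now the two barriers. The level is ωB97M-V/def2-TZVP//B3LYP-D3(BJ)/def2-SVP in the gas phase and the energies are given in electronic energy, unless something else is named; a barrier is counted from the separated molecules. The members are compared by their exo transition states, and the endo ones are left out. The blind forecast that the oxazol-2-yl member would have the lower barrier holds: the barrier in electronic energy above the separated molecules at ωB97M-V/def2-TZVP//B3LYP-D3(BJ)/def2-SVP in the gas phase for the oxazol-2-yl member, 18.4 kcal/mol, is lower than that for the methyl member, 22.5 kcal/mol. On the size of the gap, the blind forecast of 3.0 kcal/mol for the gap by which the oxazol-2-yl member would lie below the other, both barriers taken in electronic energy above the separated molecules at ωB97M-V/def2-TZVP//B3LYP-D3(BJ)/def2-SVP in the gas phase, came out 1.1 kcal/mol too small, which counts as a hit.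

Going from the methyl group to the oxazol-2-yl group on C1, the barrier in electronic energy above the separated molecules at ωB97M-V/def2-TZVP//B3LYP-D3(BJ)/def2-SVP in the gas phase of the oxazol-2-yl member lies 4.1 kcal/mol below that of the methyl member.

What do the two transition states look like? By bond order is meant the Wiberg bond order in the IAO basis, by charge the IAO charge, at B3LYP-D3(BJ)/def2-SVP. The transition state is early in both members.

C1 carries the group that was changed, and the bond it gains is C6-C1. How far has that bond come? The calculation finds that C6-C1 stands at 38% of its change in bond order at the transition state of the methyl member, and that C6-C1 stands at 33% of its change in bond order at the transition state of the oxazol-2-yl member.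

The bond at the methylene end is O7-C3. How far has it come? The share of its change in bond order that O7-C3 has made at the transition state of the oxazol-2-yl member, 43%, is larger than that at the transition state of the methyl member, 35%. At the transition state of the methyl member, C6-C1 and O7-C3 are about equally far along.

What charge sits on the reacting atoms? At the two alkene carbons, the charge on C1 at the transition state of the methyl member, -0.15 e, is more positive than that at the transition state of the oxazol-2-yl member, -0.22 e, and the charge on C3 at the transition state of the oxazol-2-yl member, -0.16 e, is more positive than that at the transition state of the methyl member, -0.20 e. At the oxygen end of the three-atom unit, the charge on O7 at the transition state of the oxazol-2-yl member, -0.66 e, is more positive than that at the transition state of the methyl member, -0.70 e.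

Where does the step end, once the ring has closed? The reaction energy in electronic energy between the separate, relaxed molecules of the two sides at ωB97M-V/def2-TZVP//B3LYP-D3(BJ)/def2-SVP in the gas phase for the oxazol-2-yl member, -34.1 kcal/mol, is higher than that for the methyl member, -35.3 kcal/mol.

How do the two barriers stand at the method that gave the geometries? The barrier in electronic energy above the separated molecules at B3LYP-D3(BJ)/def2-SVP in the gas phase for the methyl member, 11.6 kcal/mol, is higher than that for the oxazol-2-yl member, 6.8 kcal/mol.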